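Start with what sits at the two ends of the chain, as drawn: `Clc1cccc([CH2:4]/[CH:11]=[CH:10]\[CH:3]=[CH:9]/[CH:2]=[CH2:1])c1>>Clc1cccc(/[CH:4]=[CH:11]/[CH:10]=[CH:3]\[CH:9]=[CH:2]/[CH3:1])c1`. As drawn, from left to right, this step is a [1,7]-sigmatropic hydrogen shift.

What does C4 bear? It is a methylene carbon with two hydrogens, one of them named H4. It also holds a benzene ring, which carries chlorine meta to the point of attachment, and its last bond goes to C11 of the chain. And what stands at the other end? C1 is a bare terminal methylene, double-bonded to C2, with two hydrogens and no other group. Between these ends runs a conjugated triene, with double bonds at C11-C10, C3-C9 and C2-C1, linked by the single bonds C10-C3 and C9-C2. Both inner double bonds are drawn cis. Each carbon from C11 to C2 holds one hydrogen and nothing else.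

Which bonds have to change? H4 passes from C4 to C1 along this chain of seven carbons, so H4-C1 forms and H4-C4 breaks. No carbon-carbon bond forms or breaks, but every one from C4 to C1 changes its order. C4-C11, C10-C3 and C9-C2 each rise to a double bond, while C11-C10, C3-C9 and C2-C1 each drop to a single bond.

What is new in the product? C1 is now a methyl group, and C4 bears one hydrogen and the ring. The new double bond at C4-C11 is drawn trans, and those at C10-C3 and C9-C2 are drawn cis.

Barriers from the reactant at its lowest located minimum, in electronic energy, in the gas phase, on geometries optimised at B3LYP-D3(BJ)/def2-SVP. +6.8 kcal/mol: by so much this step's barrier moves from B3LYP-D3(BJ)/def2-SVP, 18.2 kcal/mol, to ωB97M-V/def2-TZVP, 25.0 kcal/mol. Over 151 steps of the class, computed alike, that change has a median of +6.5 kcal/mol; its middle eight tenths run from +5.7 kcal/mol to +7.3 kcal/mol: this step lies inside that span. A next step of this class computed alike: its barrier at B3LYP-D3(BJ)/def2-SVP plus the class's median, give or take 0.8 kcal/mol, is what to expect at ωB97M-V/def2-TZVP: it held in eight of ten or more of these steps. Tried on this step: 24.7 kcal/mol expected, 25.0 kcal/mol found at ωB97M-V/def2-TZVP: off by 0.3 kcal/mol, inside the allowance.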